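Read the groups off the drawing: `FC(F)(F)[C:7]([O:5][CH2:1][C:6](Cc1ccccc1)=[CH2:2])=[NH:4]>>FC(F)(F)[C:7](=[O:5])[NH:4][CH2:2][C:6](Cc1ccccc1)=[CH2:1]`. The step drawn here, read from left to right, is a [3,3]-sigmatropic rearrangement of an allylic imidate to an amide (the Overman type). On the left, C7 carries a trifluoromethyl group and stands between two heteroatoms: N4, an imine nitrogen with one hydrogen, double-bonded to C7, and O5, the single-bonded oxygen of the imidate. O5 is joined to the methylene carbon C1. C1 is one end of a three-carbon allyl unit. The middle carbon of that unit is C6, which bears a benzyl group, and its other end is C2, a terminal methylene carbon double-bonded to C6. Two sigma bonds change: N4-C2 forms and O5-C1 breaks. The oxygen O5 leaves C1, and the nitrogen N4 becomes attached at the opposite end of the allyl unit. Around C7, C7-O5 rises to a double bond and N4-C7 drops to a single bond. In the allyl unit, C1-C6 rises to a double bond and C6-C2 drops to a single bond. The molecule on the right is an amide: C7 is a carbonyl carbon bearing the trifluoromethyl group, N4 is an amide nitrogen with one hydrogen, C2 is a methylene carbon between N4 and C6, and C1 is the terminal methylene carbon of the alkene. Every barrier is taken from the reactant at its lowest located minimum; the barriers told here are electronic energies, all at B3LYP-D3(BJ)/def2-SVP; the geometries are those optimised in the gas phase, and a solvent model enters by single-point energies on them. The barrier of this step is 31.8 kcal/mol in the gas phase, 30.5 kcal/mol in a conductor-like polarizable continuum model of acetonitrile, a shift of -1.3 kcal/mol with the change of medium. In the class as counted, 395 steps, the same change of medium shifts the barrier by -1.9 kcal/mol in the median, and by -3.3 kcal/mol to -0.4 kcal/mol in eight of ten; this step belongs to those counted and lies within that span. When a further step of the class is taken up, to get the barrier in the conductor-like model of acetonitrile, take 1.9 kcal/mol off the one in the gas phase, plus or minus 1.5 kcal/mol (so far does the span reach from its median); the margin is on the shift alone, not on how true the continuum model is; the margin of this class is larger than half of its median shift (1.5 kcal/mol against 1.9 kcal/mol): in eight of ten counted steps the barrier shifts the same way, by -3.3 kcal/mol at one end and -0.4 kcal/mol at the other. This step's barrier by the rule is 31.8 kcal/mol less 1.9 kcal/mol, which is 29.9 kcal/mol; computed in the conductor-like model of acetonitrile, the barrier is 30.5 kcal/mol, and that leaves 0.6 kcal/mol, inside the margin; with nothing taken off the gap would be 1.3 kcal/mol.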